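The bonds to be made in `C[CH:7]=[C:8]=O.c1csc([CH:5]=[O:4])c1>>C[C@@H:7]1[C:8](=O)[O:4][C@H:5]1c1cccs1` are C7-C5 and C8-O4, and C7-C8 and C5-O4 each drop to a single bond. The step drawn here, read from left to right, is a [2+2] cycloaddition of a ketene with a carbonyl compound to a beta-lactone.

The ketene is `C[CH:7]=[C:8]=O`. Its cumulated unit is a chain of three heavy atoms: C7 is double-bonded to C8, and C8 is double-bonded in turn to an oxygen atom that carries no label. C7 bears a methyl group and one hydrogen atom. C8 bears no hydrogen atom and no substituent, only its two double bonds. The carbon-oxygen double bond to the unlabelled oxygen stands in the product as well, and it is absent from the bonds that change.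

The carbonyl compound is `[O:4]=[CH:5]c1cccs1`, an aldehyde. Its carbon C5 is double-bonded to O4 and bears one hydrogen atom and a thiophene ring, attached through the ring carbon next to sulfur. The thiophene is a five-membered ring of four carbon atoms and one sulfur atom, and none of its atoms carries a label. Neither the methyl group nor the thiophene ring takes part in a bond that changes. Neither reactant has a stereocentre as drawn.

Each molecule supplies a pair of neighbouring atoms, C7 and C8 from the ketene, C5 and O4 from the aldehyde. The pairs are joined crosswise: C7 is linked to C5 by a new carbon-carbon bond, and C8 is linked to O4 by a new carbon-oxygen bond.

New in `C[C@@H:7]1[C:8](=O)[O:4][C@H:5]1c1cccs1` is a four-membered ring of C7, C8, O4 and C5. C8 is now a ring carbonyl carbon, C7 bears the methyl group and one hydrogen atom, and C5 bears the thiophene ring and one hydrogen atom. C7 and C5 are stereocentres, each drawn with a defined configuration.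

Both barriers count from the separated molecules, at B3LYP-D3(BJ)/def2-SVP, with geometries and harmonic frequencies of that level, as ideal gases at 298.15 K and 1 atm each; in this class two molecules meet at the saddle point. Added here are the changes in zero-point energy and thermal enthalpy and the entropy term, which is minus the temperature times the change in entropy. 15.1 kcal/mol in electronic energy, 28.7 kcal/mol in free energy: a correction of +13.6 kcal/mol. By itself the entropy term is +12.8 kcal/mol: two molecules that moved freely are one unit at the saddle point, and that motion is now vibration. 380 reactions counted for the class: a median correction of +14.2 kcal/mol, four in five between +13.6 kcal/mol and +15.1 kcal/mol; here it lies at the lower end of that range. What to try on a further reaction of the class: add 14.2 kcal/mol, allow a margin of 0.9 kcal/mol; at least four cases in five stayed inside that. This reaction's own sum, 29.3 kcal/mol, misses the computed 28.7 kcal/mol by 0.6 kcal/mol: inside the margin.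

How often such an estimate holds was counted on some computed cases of the class; for further cases it may hold less often.

With the geometries unchanged, a better level, ωB97M-V/def2-TZVP, gives this step an electronic barrier of 22.6 kcal/mol.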